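`C/[N+:4]([CH2-:5])=[CH:2]/C#N.C[C:9]#[CH:8]>>C[N:4]1[CH2:5][C:9](C)=[CH:8][C@@H:2]1C#N`

`C/[N+:4]([CH2-:5])=[CH:2]/C#N.COC[C:9]#[CH:8]>>COC[C:9]1=[CH:8][C@@H:2](C#N)[N:4](C)[CH2:5]1`

Read from left to right, both reactions drawn here are of one class: each is a 1,3-dipolar cycloaddition of an azomethine ylide to an alkyne.

The single change between the two structures lies on C9: the methyl member carries a methyl group on that atom, the methoxymethyl member a methoxymethyl group. C9 is an alkyne carbon that gains a bond in the reaction: the varied group sits directly on a reacting atom, and in the methoxymethyl member one carbon separates the ether oxygen from C9. The other alkyne carbon, C8, bears hydrogen in both. The partner of each alkyne is one azomethine ylide, identical in both members: N4 carries a methyl group and a formal positive charge, C5 is a methylene end with a formal negative charge, and C2, joined to N4 by a double bond, bears hydrogen and the cyano group. Two bonds form, C2-C8 and C5-C9, and none breaks as drawn. C8-C9, a triple bond in the alkyne, is a double bond in the product, and the carbon-nitrogen double bond of the ylide is a single bond there. Each product is a five-membered ring of N4, C5, C9, C8 and C2, with the cyano group on C2, the methyl group on N4 and the varied group on C9.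

No lower barrier is named where the two lie within 1.0 kcal/mol; every barrier below is an electronic energy in the gas phase; the two barriers have one kind of zero: the separated molecules; both levels are asked on one set of geometries, optimised at B3LYP-D3(BJ)/def2-SVP.

At M06-2X/def2-TZVP one finds a barrier of 6.1 kcal/mol for the methyl member and of 2.9 kcal/mol for the methoxymethyl member; the gap is 3.2 kcal/mol, and the lower barrier is the methoxymethyl member's.

The methyl member's barrier stands at 5.7 kcal/mol and the methoxymethyl member's at 2.4 kcal/mol at ωB97M-V/def2-TZVP; between the two lies a gap of 3.3 kcal/mol, the methoxymethyl member being the lower.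

The methyl member's barrier moves by -0.4 kcal/mol from M06-2X/def2-TZVP to ωB97M-V/def2-TZVP, the methoxymethyl member's by -0.5 kcal/mol; the gap between the two, counted as the methoxymethyl member's barrier less the methyl member's, changes from -3.2 kcal/mol to -3.3 kcal/mol, by 0.1 kcal/mol.

Over 77 counted pairs, made of 77 reactions of this class, a barrier's move has a median size of 0.6 kcal/mol, a gap's move one of 0.2 kcal/mol, and eight of ten gaps move by no more than 0.3 kcal/mol; the order that is called at M06-2X/def2-TZVP, in 51 pairs, stands at ωB97M-V/def2-TZVP in 45, is turned round in none and is too close to call in 6; this pair is one of those counted.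

If a further pair of this class is in question, take the gap at M06-2X/def2-TZVP as the estimate of the gap at ωB97M-V/def2-TZVP, usually to within 0.3 kcal/mol; a single barrier is another matter: its median move, 0.6 kcal/mol, is at least twice the gap's, 0.2 kcal/mol; the 0.3 kcal/mol comes from the spread of the gaps' moves and holds nothing of the error of either level.

This pair's gap moves by 0.1 kcal/mol, within the 0.3 kcal/mol that eight of ten keep; the pair's order holds: the methoxymethyl member has the lower barrier at M06-2X/def2-TZVP and at ωB97M-V/def2-TZVP.

How often such an estimate holds was counted on some computed cases of the class; for further cases it may hold less often.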